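What stands at the reactant end of the path, before any bond has started to change? The whole change as drawn is `N#Cc1ccc(-[n:8]2[n:7][n:9][c:6](C(F)(F)F)[n:5]2)cc1>>N#Cc1ccc([N-:8][N+:5]#[C:6]C(F)(F)F)cc1.[N:7]#[N:9]`. As drawn, from left to right, this step is a loss of dinitrogen from a 2,5-disubstituted tetrazole to a nitrile imine.

What is the starting molecule? It is `N#Cc1ccc(-[n:8]2[n:7][n:9][c:6](C(F)(F)F)[n:5]2)cc1`, one neutral molecule with two substituted positions on its tetrazole. The tetrazole is a ring of five atoms, four of them nitrogen and one carbon. Read round the ring from the nitrogen that bears the aryl group, the atoms are N8, N7, N9, C6 and N5, and N5 is again a neighbour of N8.

Which groups sit on these atoms? N8 bears a phenyl ring, and that phenyl ring carries a cyano group para to N8. C6 bears a trifluoromethyl group. N5, N7 and N9 bear no substituent at all. N7 and N9 are neighbours, with N7 bonded to the aryl-bearing N8 and N9 bonded to the carbon C6. N5 stands between C6 and N8, so each of the two substituted atoms has N5 as a neighbour. The cyano group and the trifluoromethyl group appear unchanged on both sides of the arrow.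

Which bonds break, and which form? Two bonds break, C6-N9 and N8-N7. No new bond forms between atoms that start apart. Both breaking bonds belong to the tetrazole ring, and they lie on either side of the pair N7 and N9. Cutting the ring at these two places frees that pair from the rest of the molecule.

What stands at the product end? One product is `[N:7]#[N:9]`, dinitrogen, made of N7 and N9 and drawn with a triple bond between them. The other product is `N#Cc1ccc([N-:8][N+:5]#[C:6]C(F)(F)F)cc1`, an open chain that holds every remaining atom. Its atoms run from the aryl group through N8 and N5 to C6, and C6 still carries the trifluoromethyl group. N8 is drawn with a formal negative charge and N5 with a formal positive charge, and C6-N5 is drawn as a triple bond. The two formal charges cancel, and the drawn ring is gone. One molecule on the left gives two on the right, and no atom is added or lost.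

How far a bond has come means the share that it has made of its change in Wiberg bond order between the path's two ends; energies are electronic, at B3LYP-D3(BJ)/def2-SVP, in the gas phase, counted from the minimum at the reactant end of the path. The barrier comes to 38.4 kcal/mol, the reaction energy to +17.9 kcal/mol. The saddle point in numbers: C6-N9 1.77 Å (bond order 0.52) and N8-N7 2.34 Å (bond order 0.23).

The 74 steps of its class, computed alike, have a median of 68% for how far the two breaking bonds have come at the saddle point, and eight of ten lie between 67% and 71%; here it is 72% on the mean: this step lies at the upper edge of that span, within a point of its end. Of these steps the half with a reaction energy of +20.4 kcal/mol or under has its saddle points at a median of 68%, the other half at 69%: within a point of each other: in this class the two halves do not part; this step is of the less uphill half. Its class beside two others computed alike, in the order of their median reaction energies; each gives that median and the median of how far the bonds have come at the saddle points: a 1,3-dipolar cycloaddition of a nitrone to an alkyne, 223 steps: -43.3 kcal/mol, 31%; a [3,3]-sigmatropic rearrangement of an allylic cyanate or thiocyanate to an isocyanate or isothiocyanate, 162 steps: -29.8 kcal/mol, 38%; this step's class, 74 steps: +20.4 kcal/mol, 68%. A next step of this step's class has 3 points to allow for around the class's median: eight of ten or more of its steps keep within that.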